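Start with the groups around the reacting atoms, read straight off the drawn reaction: `C[Si](C)(C)C[C@@:6]1(F)[CH:7]=[CH:5][C:9]1=O>>C[Si](C)(C)C/[C:6](F)=[CH:7]/[CH:5]=[C:9]=O`. As drawn, from left to right, this step is an electrocyclic ring opening of a cyclobutenone to a vinylketene.

The reactant is a four-membered ring of carbon atoms, running C6, C7, C5, C9 and back to C6. C9 is the carbonyl carbon: its oxygen is doubly bonded to it, and it bears no other group outside the ring. C6 is its ring neighbour on one side and carries two groups outside the ring, a fluorine atom and a trimethylsilylmethyl group. That group reaches C6 through its methylene carbon, and the silicon atom behind the methylene bears three methyl groups. C6 has no hydrogen and is drawn as a stereocentre. C7 and C5 each carry one hydrogen and share the double bond of the ring. C7 is therefore the neighbour of the fluorine-bearing carbon, and C5 the neighbour of the carbonyl carbon.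

All four ring bonds change. C9-C6 breaks, which joins the carbonyl carbon to the fluorine-bearing carbon in the reactant. C9-C5 rises to a double bond. C5-C7 drops to a single bond. C7-C6 rises to a double bond. The bonds from C6 to fluorine and to the methylene stay as drawn, and so does the carbon-oxygen double bond.

The product `C[Si](C)(C)C/[C:6](F)=[CH:7]/[CH:5]=[C:9]=O` is an open chain. C9 now bears a double bond to C5 and one to oxygen, and C6, with its fluorine and its trimethylsilylmethyl group, bears a double bond to C7 and is a stereocentre no longer.

On geometries from B3LYP-D3(BJ)/def2-SVP throughout: electronic energies in the gas phase, with barriers from the minimum at the reactant end of the path. This step's barrier is 31.8 kcal/mol at B3LYP-D3(BJ)/def2-SVP and 35.8 kcal/mol at ωB97M-V/def2-TZVP: it moves by +4.0 kcal/mol. Among the 91 steps of its class computed alike the median move is +4.1 kcal/mol; between +2.9 kcal/mol and +5.2 kcal/mol lie eight of ten: this step lies inside that span. What to allow for on a next step of this class computed alike: 1.2 kcal/mol around the barrier at B3LYP-D3(BJ)/def2-SVP with the class's median added, as in eight of ten or more of these steps. This step's own sum, 35.9 kcal/mol, misses its barrier at ωB97M-V/def2-TZVP by 0.1 kcal/mol: within the allowance.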